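`CC[C:2](CC)=[O+:7][O-:4].C[OH:1]`

Two bonds have to be made, C2-O1 and O4-H1, and one has to be broken, O1-H1, in this reaction: `CC[C:2](CC)=[O+:7][O-:4].C[OH:1]>>CC[C:2](CC)([O:7][OH:4])[O:1]C`. The step drawn here, read from left to right, is an addition of the O-H bond of a single water or alcohol molecule across a carbonyl oxide, computed in the gas phase. The left side holds two molecules. The carbonyl oxide has two ethyl groups on C2, and C2 is doubly bonded to O7. O7 bears a formal positive charge, and the end oxygen, O4, bears a formal negative charge. The other molecule is methanol, with H1 on its oxygen, O1. The right side holds one neutral molecule, in which C2 carries both a methoxy group and a hydroperoxide group. The new C2-O1 bond joins the methanol oxygen to the carbon of the carbonyl oxide. The O1-H1 bond is lost, and the new O4-H1 bond puts that hydrogen on the end oxygen, which completes the hydroperoxide group. C2-O7 drops to a single bond. The formal charges on O7 and O4 are gone on the product side. In this class two molecules become one; a single level serves throughout, B3LYP-D3(BJ)/def2-SVP in the gas phase, for geometries and harmonic frequencies too; a reaction energy here is the product side's energy less the reactant side's, taken between the separate, relaxed molecules of the two sides; free energies are for ideal gases at 298.15 K, each species at 1 atm. The electronic reaction energy of this step, -43.7 kcal/mol, becomes -27.7 kcal/mol in free energy: the correction amounts to +16.0 kcal/mol. The entropy term alone comes to +13.2 kcal/mol: the product is one molecule where two moved and turned freely, and that motion is now vibration; the remaining +2.8 kcal/mol of the correction comes from zero-point energy and thermal enthalpy. For the 22,021 computed steps of whatever class in which two molecules become one, the largest with 28 non-hydrogen atoms, the median of the corrections is +18.1 kcal/mol and four in five fall between +16.1 kcal/mol and +19.7 kcal/mol; a step of an unknown class can go by this: add 18.1 kcal/mol to its electronic reaction energy, give or take 2.0 kcal/mol. The margin is too narrow for some kinds of joining, though, whose correction is only about 15 kcal/mol. Within the class, over 95 counted steps, the correction has its median at +15.4 kcal/mol; +13.6 kcal/mol to +16.6 kcal/mol holds four of five; this step's own correction lies inside that range. The finer rule puts the reaction energy in free energy of a further step of the class at its electronic reaction energy plus 15.4 kcal/mol, margin 1.8 kcal/mol (how far that range reaches from its median); the two margins come from how far the corrections scatter; the error of the level itself is in neither. The coarser rule, worked on this step, gives -25.6 kcal/mol where the calculation has -27.7 kcal/mol: 2.1 kcal/mol apart, outside the coarser rule's margin of 2.0 kcal/mol. By the class's median, -43.7 kcal/mol plus 15.4 kcal/mol, the estimate for this step is -28.3 kcal/mol: a gap of 0.6 kcal/mol to the computed -27.7 kcal/mol, inside the class's margin of 1.8 kcal/mol; of the two the class's rule lands nearer.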